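On seeing the two structures, the forecaster thought of a silyl group that walks from carbon to oxygen. The starting material is `COC[C@@H](C(C)=O)[Si](C)(C)C` and what comes out is `COC/C=C(/C)O[Si](C)(C)C`; with labels the step reads `COC[C@@H:2]([C:6](C)=[O:5])[Si:8](C)(C)C>>COC/[CH:2]=[C:6](/C)[O:5][Si:8](C)(C)C`. What can be read off the drawings is plain enough. Si8 sits on C2, and C2 is joined to the carbonyl carbon C6, which carries O5. Si8-C2 breaks. Si8-O5 forms. In the drawn product C2-C6 rises to a double bond, and C6-O5 drops to a single bond.

The forecaster reasoned that the shift would go through a closed cycle with silicon bridging C2 and O5 and briefly taking on a fifth neighbour. It expected the tight angles at silicon in such a cycle to cost energy, and the guessed barrier should be read from that cost. The forecaster judged the product to be the more stable side, so the transition state was expected not to come very late. The forecaster pictured the silicon almost symmetrically placed between a stretched bond to carbon and a partly made bond to oxygen, and that picture would put the transition state in the middle of the path. The bond to carbon was expected to be stretched beyond its normal length. The contact to oxygen was expected to lie between a full bond and a nonbonded distance.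

What has to be known before any of this can be weighed? To begin with, whether a saddle point of this kind exists at all and what moves in it. The optimised structure has a single imaginary frequency of 385i cm-1, and the path runs in one stage. Which of the two bonds at silicon carries that motion? In the mode, Si8-C2 makes up 66% of the stretching of the two forming and breaking bonds in the imaginary mode.

Next, where is the silicon? For the bond that is given up, a reference is needed: the calculation finds an Si8-C2 distance of 1.93 Å at the reactant end of the path. The saddle point then shows an Si8-C2 distance of 2.31 Å at the transition state. The forecast of 2.30 Å for Si8-C2 was 0.01 Å too short, which counts as a hit. For the new bond the reference is the other end, with an Si8-O5 distance of 1.69 Å at the product end of the path. On the way there the structure has an Si8-O5 distance of 1.99 Å at the transition state. On this contact, the forecast of 2.05 Å for Si8-O5 was 0.06 Å too long, which counts as a hit.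

Distances alone do not say how much bonding is there. A convention is needed for that: the charges are IAO charges and the bond orders are of Wiberg's kind, in the IAO basis, at B3LYP-D3(BJ)/def2-SVP. With it, silicon has an Si8-O5 bond order of 0.40 at the transition state and an Si8-C2 bond order of 0.36. The carbon and oxygen framework beside it shows a C2-C6 bond order of 1.31 and a C6-O5 bond order of 1.38. How far is each bond at silicon on its own scale? Si8-O5 stands at 51% of its change in bond order, and Si8-C2 stands at 55% of its change in bond order. Averaged, the two forming and breaking bonds have made 53% of their change in bond order on average. As to the place of the saddle point on the path, the blind forecast that the transition state would be central holds: this is a central transition state.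

Does charge pile up anywhere as the silicon moves? On the oxygen the computed values are a charge of -0.44 e on O5 at the reactant end of the path and a charge of -0.51 e on O5 at the transition state. Silicon itself carries a charge of 1.11 e on Si8 at the reactant end of the path and a charge of 1.18 e on Si8 at the transition state.

Only now the energies, and they need their terms set out: energies are given in free energy (low modes after Grimme, 1 atm) at PBE0-D3(BJ)/def2-TZVP//B3LYP-D3(BJ)/def2-SVP in the gas phase, unless something else is named, and a barrier is counted from the minimum at the reactant end of the path. What lies at the far end of the path? The step comes with a -10.0 kcal/mol reaction energy in free energy (low modes after Grimme, 1 atm) between the minima at the two ends of the path at PBE0-D3(BJ)/def2-TZVP//B3LYP-D3(BJ)/def2-SVP in the gas phase. Does a surrounding medium touch the climb? For the polar case, going from the gas phase to the SMD (solvation model based on density) continuum model of acetonitrile at B3LYP-D3(BJ)/def2-SVP, in electronic energy, moves the barrier, counted from the reactant at its lowest located minimum, by 0.2 kcal/mol, which counts as about the same. How much does the height depend on the method chosen? One functional yields a barrier of 37.4 kcal/mol in free energy (low modes after Grimme, 1 atm) above the minimum at the reactant end of the path at ωB97X-D/6-311+G(d,p)//B3LYP-D3(BJ)/def2-SVP in the gas phase. Another yields a barrier of 33.2 kcal/mol in free energy (low modes after Grimme, 1 atm) above the minimum at the reactant end of the path at B3LYP-D3(BJ)/def2-TZVP//B3LYP-D3(BJ)/def2-SVP in the gas phase. A third functional puts the silicon shift at a barrier of 31.6 kcal/mol in free energy (low modes after Grimme, 1 atm) above the minimum at the reactant end of the path at PBE0-D3(BJ)/def2-TZVP//B3LYP-D3(BJ)/def2-SVP in the gas phase. The blind forecast of 30.0 kcal/mol for the barrier in free energy (low modes after Grimme, 1 atm) above the minimum at the reactant end of the path at PBE0-D3(BJ)/def2-TZVP//B3LYP-D3(BJ)/def2-SVP in the gas phase was 1.6 kcal/mol too low, which counts as a hit.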